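`C[C:7]([CH:5]=[CH2:2])=[CH2:1].C[N:6]=[O:8]>>C[C:7]1=[CH:5][CH2:2][N:6](C)[O:8][CH2:1]1`

`CS(=O)(=O)[C:7]([CH:5]=[CH2:2])=[CH2:1].C[N:6]=[O:8]>>CS(=O)(=O)[C:7]1=[CH:5][CH2:2][N:6](C)[O:8][CH2:1]1`

As drawn, from left to right, either reaction is a hetero-Diels-Alder reaction of a diene with a heterodienophile.

The single change between the two structures is the group on C7: the methyl member carries a methyl group there, and the methylsulfonyl member carries a methylsulfonyl group, joined to C7 through its sulfur. Everything else in the drawings is the same. Each diene is a chain of four carbons, C1, C7, C5 and C2, with double bonds at C7-C1 and C2-C5, and C1 and C2 are its two methylene ends. The partner in both members is nitrosomethane, with a methyl group on N6 and a double bond from N6 to O8. Two bonds form: C2-N6 and C1-O8. No bond breaks outright. C7-C1 and C2-C5 each drop to a single bond, C5-C7 rises to a double bond, and N6-O8 drops to a single bond. C7 takes on neither new bond: the changed group sits on an inner carbon of the diene, next to C1, the carbon that gains the oxygen. Each product is a ring of six atoms, running C1, C7, C5, C2, N6, O8, with the methyl group on N6 and the changed group on C7.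

One set of geometries, from the gas phase, serves both media; every barrier below is an electronic energy at B3LYP-D3(BJ)/def2-SVP; at 1.0 kcal/mol or less a gap counts as too close to call; both members' barriers are counted from the separated molecules. The members are compared by their exo transition states, and the endo ones are left out.

In the gas phase the calculation gives 12.1 kcal/mol for the methyl member and 8.5 kcal/mol for the methylsulfonyl member: the two lie 3.6 kcal/mol apart, and the methylsulfonyl member has the lower barrier.

The barriers in a conductor-like polarizable continuum model of toluene are 12.3 kcal/mol for the methyl member and 8.7 kcal/mol for the methylsulfonyl member; between the two lies a gap of 3.6 kcal/mol, the methylsulfonyl member being the lower.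

Between the gas phase and the conductor-like model of toluene the two barriers move by +0.2 kcal/mol (the methyl member) and +0.2 kcal/mol (the methylsulfonyl member); the gap, the methylsulfonyl member's barrier less the methyl member's, stays at -3.6 kcal/mol: unchanged to the tenth.

Over 507 counted pairs, made of 515 reactions of this class, the median size of a barrier's move is 0.5 kcal/mol, that of a gap's move 0.3 kcal/mol; 0.7 kcal/mol or less is the move of eight gaps in ten; among the 355 pairs with a called gap in the gas phase the order is the same in the conductor-like model of toluene for 337, the other way round for none and too close to call for 18; this pair is among those counted.

When a further pair of the class is taken up, the gap in the conductor-like model of toluene is usually found within 0.7 kcal/mol of the gap in the gas phase; a single barrier moves further, though by less than twice as much: 0.5 kcal/mol in the median against 0.3 kcal/mol; none of these numbers says how accurate the continuum model is.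

This pair's own move of the gap, 0.0 kcal/mol, lies within the 0.7 kcal/mol that covers eight cases of ten; the methylsulfonyl member has the lower barrier in the gas phase and in the conductor-like model of toluene alike: the order holds.

How often such an estimate holds was counted on some computed cases of the class; for further cases it may hold less often.

Outside that comparison, on the same geometries, the more reliable ωB97M-V/def2-TZVP gives gas-phase barriers of 22.5 kcal/mol for the methyl member and 18.6 kcal/mol for the methylsulfonyl member.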